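`[Rh+2:2]<-1<-2<-3<-4([O:3]C(=[O:1])C(C)(C)C)(<-[n:6]5nc(N6CCC(O)CC6)ccc5-c5csc[cH:5]5)<-[c]5([c-]4([c]1(C)[c]3(C)[c]52C)C)C`

Next to Rh2 sits N6, a nitrogen of a six-membered ring with two adjacent nitrogens, and the carbon beside N6 carries a thiophene whose C5 still holds H5. At the other end of that ring, a piperidine hangs on through its own nitrogen, with a hydroxyl on the opposite carbon. That hydroxylated piperidine is the part of the substrate our series cares about, and it carries no label in the step, which looks like this:

`[Rh+2:2]<-1<-2<-3<-4([O:3]C(=[O:1])C(C)(C)C)(<-[n:6]5nc(N6CCC(O)CC6)ccc5-c5csc[cH:5]5)<-[c]5([c-]4([c]1(C)[c]3(C)[c]52C)C)C>>[Rh+2:2]<-1<-2<-3<-4<-5([c:5]6cscc6-c6ccc(n[n:6]16)N1CCC(O)CC1)(<-[O:3]=C([OH:1])C(C)(C)C)<-[c-]1(C)[c]2(C)[c]5(C)[c]3([c]14C)C`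

The ligands on Rh2 at the start include pentamethylcyclopentadienyl and pivalate. The pivalate sits on the metal through O3, while O1 is the other oxygen on the same carbon, and a tertiary butyl group hangs from that carbon. What happens here is a metalation of an aromatic carbon by rhodium, with the proton passed to a bound carboxylate. By the drawing, Rh2-C5 and H5-O1 form, and C5-H5 breaks. The new ring takes in Rh2, N6, the ring carbon beside N6, the thiophene carbon attached to it and C5, five atoms in all. A neural network potential named OrbMol v2 provided the geometries and energies.

The drawing leaves several things open. How far from the metal does C5 begin? How far has H5 travelled at the transition state, and along what path? Do O3 and N6 keep their hold on Rh2 during the transfer? How are O3, N6 and C5 arranged around the metal?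

Take the carbon first. At the start C5 is within reach of Rh2, a contact that is not drawn. Rh2-C5 is 2.62 Å at the start, 2.22 Å in the transition structure and 2.04 Å at the end. Now follow the hydrogen between its two partners. C5-H5 passes from 1.09 Å at the start to 1.30 Å at the saddle point. H5-O1 is 1.35 Å in the transition state and 0.99 Å at the end. The angle C5-H5-O1 measures 166° at the transition state. Then come the two holds that stay on the metal throughout the drawing. Rh2-O3 comes to 2.10 Å in the transition state, against 2.06 Å at the start and 2.17 Å at the end. At the transition state Rh2-N6 measures 2.09 Å; it is 2.09 Å at the start and 2.08 Å at the end. Around the metal, the arrangement reads as follows. The angle O3-Rh2-C5 measures 100° in the transition state. The angle N6-Rh2-C5 is 78° in the transition structure and 79° at the end.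

Before the energies, a word on the model itself. The whole bears one positive charge, with no counterion. OrbMol v2 aims to copy ωB97M-V/def2-TZVPD, and a small network trained at this level on like steps corrected its electronic energies. Zero-point energy is missing from the electronic energies, while a hydrogen moves in this step. Counting starts at the first minimum, with gas-phase electronic energy. The step faces an 8.6 kcal/mol barrier. The path was followed from a single initial conformer. The barrier counts from the form with one free carboxylate arm, not from the chelate. The second minimum sits 7.7 kcal/mol below the first. The end form, with pivalic acid held on Rh2 through O3 and the former H5 now on O1, faces 16.3 kcal/mol for the reverse step.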